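`CS[C:3](=[S:9])[O:5][c:8]1ccccc1-c1ccc(Br)cc1>>CS[C:3]([S:9][c:8]1ccccc1-c1ccc(Br)cc1)=[O:5]`

`CS[C:3](=[S:9])[O:5][c:8]1ccccc1COC(C)=O>>CS[C:3]([S:9][c:8]1ccccc1COC(C)=O)=[O:5]`

Each of the two reactions drawn here, read from left to right, is a 1,3 shift of an aryl group from oxygen to sulfur in O-aryl thiono compounds.

One change separates the two structures, on the ring carbon next to C8. The 4-bromophenyl member has a second benzene ring there, with bromine para to the link between the rings; the acetoxymethyl member has a methylene carbon there, bonded to the oxygen of an acetate. This group stands on no reacting atom. It sits one atom away from C8, the carbon that changes partner. The rest of the drawing is shared. Each reactant is a dithiocarbonate ester: C3 is double-bonded to S9 and single-bonded to O5 and to a sulfur that carries a methyl group, while O5 links C3 to C8, a carbon of the benzene ring. In both reactions C8-S9 forms and C8-O5 breaks, so the ring's attachment passes from O5 to S9. O5-C3 rises to a double bond, and C3-S9 drops to a single bond. The methyl-bearing sulfur keeps its bonds. Each product is an isomer of its reactant: a dithiocarbonate in which C3 is a carbonyl carbon and S9 joins it to the ring, with the varied group still on the carbon next to C8.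

Every barrier below is an electronic energy in the gas phase; the zero of both barriers is the reactant at its lowest located minimum; each structure is the one optimised at B3LYP-D3(BJ)/def2-SVP, whatever the level of its energy; two barriers that lie 1.0 kcal/mol or less apart count as too close to call.

The barriers at B3LYP-D3(BJ)/def2-SVP are 40.8 kcal/mol for the 4-bromophenyl member and 41.9 kcal/mol for the acetoxymethyl member, a gap of 1.1 kcal/mol with the 4-bromophenyl member as the lower.

At ωB97M-V/def2-TZVP the calculation gives 42.5 kcal/mol for the 4-bromophenyl member and 43.2 kcal/mol for the acetoxymethyl member: 0.7 kcal/mol apart, and so too close to call.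

With the change of level the 4-bromophenyl member's barrier moves by +1.7 kcal/mol and the acetoxymethyl member's by +1.3 kcal/mol; the gap, the acetoxymethyl member's barrier less the 4-bromophenyl member's, goes from +1.1 kcal/mol to +0.7 kcal/mol: a move of 0.4 kcal/mol.

Taking the counted pairs of the class together, 160 pairs of 145 reactions, a single barrier moves by a median of 1.7 kcal/mol, the gap of a pair by a median of 0.2 kcal/mol, signs left aside; eight of ten gaps stay within 0.4 kcal/mol; 41 of the pairs have a gap that is called at B3LYP-D3(BJ)/def2-SVP: at ωB97M-V/def2-TZVP the order is kept in 33 of these, turned round in none and too close to call in 8; this pair is among those counted.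

When a further pair of the class is taken up, carry the gap over from B3LYP-D3(BJ)/def2-SVP to ωB97M-V/def2-TZVP unchanged and allow 0.4 kcal/mol, which covers eight cases of ten; a barrier by itself moves by 1.7 kcal/mol in the median, at least twice as far as a gap (0.2 kcal/mol); how true either level is lies outside these numbers.

Here the gap moves by 0.4 kcal/mol, which is within the allowance of 0.4 kcal/mol; the 4-bromophenyl member has the lower barrier at B3LYP-D3(BJ)/def2-SVP; at ωB97M-V/def2-TZVP the two are too close to call.

How often such an estimate holds was counted on some computed cases of the class; for further cases it may hold less often.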